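Which bonds must be made and broken in `N#C[C:1]1=[C:4](OC(F)(F)F)[C@@H:6]2O[C@H:7]1[CH:3]=[CH:8]2>>N#C[c:1]1[c:4](OC(F)(F)F)[cH:6]o[cH:7]1.[CH:8]#[CH:3]`, and what sits at the reacting atoms?

The step drawn here, read from left to right, is a retro-Diels-Alder loss of an alkyne from a 7-oxanorbornadiene to a furan.

Broken are C6-C8 and C7-C3, the two bonds that tie the two-carbon bridge C3-C8 to the rest of the reactant. No new link joins two atoms that were apart; what is made, as drawn, are multiple bonds between atoms already joined. C6-C4 rises to a double bond, and C1-C7 rises to a double bond. C4-C1 drops to a single bond, and C3-C8 rises to a triple bond. The reactant is a bicycle of seven ring atoms: a six-membered carbon ring of C1, C4, C6, C8, C3 and C7, with one oxygen bridging C6 and C7. C1 carries the cyano group, and C4 carries the trifluoromethoxy group through that group's oxygen. C6, C7, C3 and C8 each carry one hydrogen. The product side holds two molecules. One is the furan, a five-membered ring of the bridging oxygen with C6, C4, C1 and C7, its two substituents on neighbouring carbons. The other is acetylene, built from C3 and C8.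

One set of geometries, optimised at B3LYP-D3(BJ)/def2-SVP, serves both levels; each reaction energy is taken between the separate, relaxed molecules of the two sides; electronic energies in the gas phase are used throughout. The reaction energy of this step is 14.4 kcal/mol at B3LYP/def2-SVP, 19.9 kcal/mol at B3LYP-D3(BJ)/def2-SVP: the reaction energy shifts by +5.5 kcal/mol. Within the class, over 242 counted steps, the median shift is +7.0 kcal/mol and eight of ten fall between +5.5 kcal/mol and +10.2 kcal/mol; among those counted, this step lies at the lower end of that span. On a further step of the class, add 7.0 kcal/mol to its reaction energy at B3LYP/def2-SVP to estimate the one at B3LYP-D3(BJ)/def2-SVP, give or take 3.2 kcal/mol, as far as that span reaches from the median; the margin tells how well the one level can stand in for the other in this class, not how accurate either is. Applied to this step, the rule turns 14.4 kcal/mol into 21.4 kcal/mol (plus 7.0 kcal/mol); the calculation at B3LYP-D3(BJ)/def2-SVP has 19.9 kcal/mol; the difference, 1.5 kcal/mol, is inside the margin.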